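The difluoromethyl member: `FC(F)[C:2]([O:5][CH2:1][CH:6]=[CH2:8])=[S:7]>>FC(F)[C:2](=[O:5])[S:7][CH2:8][CH:6]=[CH2:1]`. The isopropyl member: `CC(C)[C:2]([O:5][CH2:1][CH:6]=[CH2:8])=[S:7]>>CC(C)[C:2](=[O:5])[S:7][CH2:8][CH:6]=[CH2:1]`. The two reactions drawn here belong to one class: read from left to right, each is a [3,3] rearrangement of an O-allylic thiono compound to the S-allylic thiolo compound, drawn as one step.

The same chain of six atoms reacts in the difluoromethyl member and the isopropyl member: S7, C2, O5, C1, C6 and C8. In each reactant, C2 carries S7 by a double bond and O5 by a single bond, and O5 carries an allyl group through C1, with a double bond between C6 and C8. In both reactions, S7-C8 forms and O5-C1 breaks. In the same step, C2-O5 rises to a double bond, S7-C2 drops to a single bond, C1-C6 rises to a double bond and C6-C8 drops to a single bond. The one group changed is the substituent on C2: difluoromethyl in one member, isopropyl in the other. C2 keeps its three neighbours, and the changed group stands there, next to S7 and O5, the two atoms at which a bond forms or breaks. The products are thiolo compounds with a carbonyl at C2 and the allyl group on S7: `C=CCSC(=O)C(F)F` from the difluoromethyl member and `C=CCSC(=O)C(C)C` from the isopropyl member.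

Each structure is the one optimised in the gas phase, with the solvent model added by a single-point calculation; the barriers are given in electronic energy, all of them at B3LYP-D3(BJ)/def2-SVP; either member's barrier starts from the reactant at its lowest located minimum; no lower barrier is named where the two lie within 1.0 kcal/mol. In the gas phase the calculation gives 26.6 kcal/mol for the difluoromethyl member and 27.6 kcal/mol for the isopropyl member: 1.0 kcal/mol apart, and so too close to call. In a conductor-like polarizable continuum model of toluene, the difluoromethyl member has a barrier of 25.5 kcal/mol and the isopropyl member one of 27.0 kcal/mol: the two lie 1.5 kcal/mol apart, and the difluoromethyl member has the lower barrier. Going from the gas phase to the conductor-like model of toluene, the barrier of the difluoromethyl member moves by -1.1 kcal/mol, that of the isopropyl member by -0.6 kcal/mol: the gap (the isopropyl member's barrier less the difluoromethyl member's) goes from +1.0 kcal/mol to +1.5 kcal/mol and so moves by 0.5 kcal/mol. Across 143 counted pairs of 121 reactions in this class, the sizes of the moves have these medians: 0.9 kcal/mol for a barrier, 0.3 kcal/mol for a gap; for eight of ten gaps the move is 0.7 kcal/mol or less; of the 79 pairs whose gap is called in the gas phase, the order in the conductor-like model of toluene is the same in 72, the reverse in none and too close to call in 7; this pair is one of those counted. If a further pair of this class is in question, the gap in the gas phase carries over to the conductor-like model of toluene as it is, within 0.7 kcal/mol in eight cases of ten; a barrier by itself moves by 0.9 kcal/mol in the median, at least twice as far as a gap (0.3 kcal/mol); the 0.7 kcal/mol comes from the spread of the gaps' moves and says nothing of the error of the continuum model. This pair's gap moves by 0.5 kcal/mol, within the allowance of 0.7 kcal/mol; and an order that cannot be called in the gas phase is called in the conductor-like model of toluene: the lower barrier is the difluoromethyl member's.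

How often such an estimate holds was counted on some computed cases of the class; for further cases it may hold less often.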